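Which hydrogens leave this ring, and what becomes of its bonds?

Read the groups off the drawing, `CC(C)C[C:11]1=[C:7](C)[CH2:9][CH:1]=[CH:3][CH2:6]1>>CC(C)C[c:11]1[c:7](C)[cH:9][cH:1][cH:3][cH:6]1.[H][H]`: an isobutyl group sits on C11, next to the reacting carbon C6, and a methyl group sits on C7, next to the reacting carbon C9.

The step drawn here, read from left to right, is a loss of dihydrogen from a cyclohexa-1,4-diene to an arene.

Both reacting carbons are ring methylene groups, standing across the six-membered ring from each other: C9 bears H9 and a second hydrogen, and C6 bears H6 and a second hydrogen. On one side of the ring, C1 and C3 link them, each with one hydrogen and joined by the double bond C1-C3. On the other side, C7 and C11 link them, joined by the double bond C11-C7. Two bonds break, C6-H6 and C9-H9, and one forms, H6-H9, which makes the dihydrogen molecule. C6-C11, C6-C3, C7-C9 and C9-C1 are single bonds in the reactant, and each gains double-bond character. C11-C7 and C1-C3 give up their drawn double bonds. The product has an arene ring of these six carbons, in which C9 and C6 each bear one hydrogen.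

Both barriers count from the reactant at its lowest located minimum, at B3LYP-D3(BJ)/def2-SVP, with geometries and harmonic frequencies of that level, as an ideal gas at 298.15 K and 1 atm; in this class one molecule passes through the saddle point. From electronic to Gibbs free energy a barrier adds three changes: zero-point energy, thermal enthalpy, and entropy times minus the temperature. The electronic barrier of this step, 45.3 kcal/mol, becomes 40.8 kcal/mol in free energy: the correction amounts to -4.5 kcal/mol. 107 steps counted for the class: a median correction of -4.0 kcal/mol, four in five between -4.4 kcal/mol and -3.6 kcal/mol; this step's correction lies under that range. On a further step of the class take 4.0 kcal/mol off the electronic barrier and keep a margin of 0.4 kcal/mol: that held in at least four of five counted steps. What the median correction gives here, 41.3 kcal/mol, misses the computed 40.8 kcal/mol by 0.5 kcal/mol: outside the margin.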